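`CC(=O)/[CH:9]=[N+:4](/C)[O-:7].C1CC1[C:2]#[CH:5]>>CC(=O)[C@@H:9]1[N:4](C)[O:7][C:2](C2CC2)=[CH:5]1`

`CC(=O)/[CH:9]=[N+:4](/C)[O-:7].CCO[C:2]#[CH:5]>>CCO[C:2]1=[CH:5][C@H:9](C(C)=O)[N:4](C)[O:7]1`

The pair shown is made of two reactions of a single class: each time, from left to right as drawn, a 1,3-dipolar cycloaddition of a nitrone to an alkyne.

The cyclopropyl member and the ethoxy member have one and the same nitrone on the left-hand side. In it, C9 bears a hydrogen and an acetyl group and is double-bonded to N4; N4 carries a methyl group and a formal positive charge, and O7, singly bonded to N4, carries a formal negative charge. The partner on the left-hand side of each reaction is a terminal alkyne, with C2 triple-bonded to C5 and a hydrogen on C5. The right-hand side of each reaction is a single neutral molecule with a ring of five atoms: C9, N4, O7, C2 and C5. The bonds present there and absent on the left-hand side are C9-C5 and O7-C2, both new single bonds. C9-N4 drops to a single bond, and C5-C2 changes from a triple to a double bond. The formal charges on N4 and O7 are gone. In the cyclopropyl member, C2 bears a cyclopropyl group through one of its ring carbons; in the ethoxy member, C2 bears an ethoxy group through its oxygen. That group is the one change between the members. It stands directly on C2, an atom whose bonds change: on the left-hand side C2 is an alkyne carbon, on the right-hand side a ring carbon bonded to O7 and C5.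

For both members the reaction energy is taken between the separate, relaxed molecules of the two sides, right-hand side less left-hand side; a difference of 1.0 kcal/mol or less is too close to call; above that, the lower reaction energy is the more negative or less positive one; the same structures, optimised at B3LYP-D3(BJ)/def2-SVP, are used for both kinds of energy, and the harmonic frequencies come from that level; neither the level nor the medium changes: each number is a reaction energy at B3LYP-D3(BJ)/def2-SVP in the gas phase; zero-point correction means adding, for each molecule, the energy that its harmonic vibrations keep at absolute zero.

In electronic energy, -47.7 kcal/mol is computed as the reaction energy of the cyclopropyl member, -56.8 kcal/mol as that of the ethoxy member: a difference of 9.1 kcal/mol, and the ethoxy member lies lower.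

The reaction energies in the zero-point-corrected energy are -44.2 kcal/mol (the cyclopropyl member) and -53.3 kcal/mol (the ethoxy member); the ethoxy member's reaction energy is the lower of the two, by 9.1 kcal/mol.

The ethoxy member's reaction energy less the cyclopropyl member's equals the energy of an exchange on paper, in which the ethoxy member's reaction runs forwards and the cyclopropyl member's backwards.

On going from electronic energy to the zero-point-corrected energy the reaction energy of the cyclopropyl member shifts by +3.5 kcal/mol, the one of the ethoxy member by +3.5 kcal/mol: the difference stays at -9.1 kcal/mol, the same to the tenth.

In this class, where 482 pairs of 461 reactions are counted, by size, reaction energies shift by 3.9 kcal/mol in the median and differences change by 0.2 kcal/mol; eight in ten differences change by no more than 0.4 kcal/mol; a lower member can be named in electronic energy in 315 pairs: in the zero-point-corrected energy the same member is lower in 305, the other in none, and the call is too close in 10; the pairs counted for the class include this pair.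

If a further pair from the class is to be judged, the difference in electronic energy serves as the estimate in the zero-point-corrected energy, to within 0.4 kcal/mol eight times out of ten; in 305 of the 315 ranked pairs the lower member stays the same; one reaction energy alone shifts by 3.9 kcal/mol in the median, at least double the 0.2 kcal/mol of a difference; the accuracy of the harmonic treatment is not what these counts test.

The rule holds exactly here: the difference is the same to the tenth at both settings; in electronic energy as in the zero-point-corrected energy, the lower reaction energy belongs to the ethoxy member.

How often such an estimate holds was counted on some computed cases of the class; for further cases it may hold less often.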